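What barrier does the step `N#C[C@H:8]1[C:9](=O)[CH:2]=[C:7]1c1ccccn1>>N#C/[CH:8]=[C:7](/c1ccccn1)[CH:2]=[C:9]=O` have, and what does its transition state look like?

The forecaster pictured the four-membered ring coming open as its two termini rotate. As drawn, from left to right, this step is an electrocyclic ring opening of a cyclobutenone to a vinylketene. The ring holds four carbons: C9 is the carbonyl carbon, C8 carries the cyano group and a hydrogen, and C2 and C7 are joined by the double bond, with the pyridyl ring on C7. As drawn, C9-C8 breaks, C7-C8 rises to a double bond, C9-C2 rises to a double bond and C2-C7 drops to a single bond. The open product has the pyridyl ring on C7 and the cyano group on C8, and the carbonyl carbon C9 now belongs to a ketene.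

The forecaster reasoned that the open product should be well stabilized by its extended conjugation. It reasoned that opening the ring should also release energy. The cyano group on C8 should accept electron density from the developing pi system at the rotating terminus. The pyridyl ring on C7 should conjugate with the new double bond as it forms. Both groups were expected to lower the barrier somewhat below that of a ring without them. The forecaster argued that no strong donor stood in the structure to destabilize the transition state. The forecaster inferred its figure for the barrier from these points. The breaking bond should be stretched well beyond a single bond at the transition state, yet the forecaster judged it to remain short of the separation in the open ketene. The release of energy on opening should keep the transition state from coming late. It expected a central transition state, reached roughly midway through the twist.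

For the calculated values, unless something else is named, an energy here is an electronic energy at ωB97X-D/def2-SVP on geometries from B3LYP-D3(BJ)/def2-SVP in the gas phase, and a barrier is counted from the minimum at the reactant end of the path. The path runs in one stage. The climb comes out as a 27.3 kcal/mol barrier in electronic energy above the minimum at the reactant end of the path at ωB97X-D/def2-SVP//B3LYP-D3(BJ)/def2-SVP in the gas phase. The blind forecast of 27.0 kcal/mol for the barrier in electronic energy above the minimum at the reactant end of the path at ωB97X-D/def2-SVP//B3LYP-D3(BJ)/def2-SVP in the gas phase lies 0.3 kcal/mol under the calculated value and counts as a hit. The step as a whole comes to a -2.4 kcal/mol reaction energy in electronic energy between the minima at the two ends of the path at ωB97X-D/def2-SVP//B3LYP-D3(BJ)/def2-SVP in the gas phase.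

Geometry comes next: the optimised structures have C9-C8 measuring 1.59 Å at the reactant end of the path and C9-C8 measuring 2.14 Å at the transition state. The forecast of 2.12 Å for C9-C8 is 0.02 Å shorter than the calculated value and counts as a hit.

By bond order is meant the Wiberg bond order in the IAO basis, by charge the IAO charge, at B3LYP-D3(BJ)/def2-SVP. The carbonyl carbon goes from a charge of 0.39 e on C9 at the reactant end of the path to a charge of 0.43 e on C9 at the transition state. The carbon bearing the cyano group goes from a charge of -0.19 e on C8 at the reactant end of the path to a charge of -0.27 e on C8 at the transition state. The bond that breaks shows a bond order of 0.38 for C9-C8, and C9-C8 has covered 59% of the way to its product bond order. The other three bonds stand at a bond order of 1.29 for C9-C2, a bond order of 1.19 for C7-C8 and a bond order of 1.43 for C2-C7. As for where the saddle point lies along the path, the blind forecast that the transition state would be central holds: the saddle point is central.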